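The forecaster's first thought on seeing `CC(C)/[CH:3]=[S+:8]/[O-:1].C/[CH:9]=[CH:5]\c1ccco1>>CC(C)[C@H:3]1[S:8][O:1][C@H:5](c2ccco2)[C@@H:9]1C` went to the sulfine, with C3 and O1 as the ends of a dipole and S8 in its middle.

The step drawn here, read from left to right, is a 1,3-dipolar cycloaddition of a sulfine (a thiocarbonyl oxide) to an alkene.

Partner A is `CC(C)/[CH:3]=[S+:8]/[O-:1]`, which bears O1, C3 and S8, and partner B is `C/[CH:9]=[CH:5]\c1ccco1`, which bears C5 and C9. In the product, C3-C9 and O1-C5 are new bonds, and C3, S8, O1, C5 and C9 make up a ring of five atoms.

How far along should each new bond be at the saddle point? The forecaster reasoned that C3 would be the electrophilic end of the dipole and that the sulfine oxygen would be a poor nucleophile. It reasoned that the furyl ring would polarize the alkene and make C9 the site of attack. The forecaster concluded that C3-C9 would be the tighter contact and that O1-C5 would stay stretched well beyond it.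

What should the saddle look like as a whole? The forecaster judged that C3-C9 fairly well formed beside O1-C5 barely begun would make the transition state central.

How high should it lie? The forecaster reasoned that an alkyl sulfine would be an unactivated dipole and that the methyl and furyl groups on the alkene would add cost. It reasoned that the electronic match between the alkene and the sulfine carbon would keep that cost down. The forecaster guessed its figure for the climb from the complex of the two partners by weighing these two sides.

Does one saddle lead from the complex to the ring? The calculation locates a saddle point with a single imaginary frequency of 351i cm-1 on this exo path, and the path runs in one stage.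

How long are the forming bonds there? The optimised structure has C3-C9 measuring 2.10 Å at the transition state. The forecast of 2.20 Å for C3-C9 came out 0.10 Å too long, which counts as a hit. The same structure shows O1-C5 measuring 2.40 Å. The forecast of 2.50 Å for O1-C5 came out 0.10 Å too long, which counts as a hit. The path ends with C3-C9 measuring 1.54 Å at the product end of the path and O1-C5 measuring 1.43 Å.

How far have the two bonds come in electronic terms? Bond orders are Wiberg bond orders in the IAO basis and charges are IAO charges, at B3LYP-D3(BJ)/def2-SVP. The saddle point carries a C3-C9 bond order of 0.47 at the transition state and an O1-C5 bond order of 0.22. C3-C9 has covered 47% of the way to its product bond order, and O1-C5 has covered 24% of the way to its product bond order. The two forming bonds have made 35% of their change in bond order on average. The blind forecast that the transition state would be central does not hold: the transition state is early.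

Which bond carries the motion over the saddle? Of the stretching of the two forming bonds in the imaginary mode, C3-C9 makes up 79%. Along the path O1-C5 lags behind C3-C9.

And the bonds that lose order? The computed saddle has a C3-S8 bond order of 1.25 at the transition state, a C9-C5 bond order of 1.40 and an S8-O1 bond order of 1.15.

Which pairing of frontier orbitals lies closer? The calculation places the HOMO of partner B at -5.7 eV at B3LYP-D3(BJ)/def2-SVP and the LUMO of partner A at -1.9 eV at B3LYP-D3(BJ)/def2-SVP. The gap from the HOMO of partner A to the LUMO of partner B at B3LYP-D3(BJ)/def2-SVP, 5.9 eV, is larger than the gap from the HOMO of partner B to the LUMO of partner A at B3LYP-D3(BJ)/def2-SVP, 3.7 eV.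

Which way does charge move between the partners? Partner A has taken up 0.14 e of charge at the transition state, and partner B has given up 0.14 e of charge at the transition state. The path opens with -0.37 e on C3 at the reactant end of the path, and the saddle has -0.27 e on C3 at the transition state.

Energies come next. Energies are given in electronic energy at ωB97M-V/def2-TZVP//B3LYP-D3(BJ)/def2-SVP in the gas phase, unless something else is named, and a barrier is counted from the complex of the two partners.

What does it cost to bend the partners into their saddle shapes? The electronic distortion energy of partner A at B3LYP-D3(BJ)/def2-SVP in the gas phase, 15.0 kcal/mol, is larger than that of partner B, 10.2 kcal/mol. Against that cost stands an electronic interaction energy of -16.5 kcal/mol between the two distorted partners at the transition state at B3LYP-D3(BJ)/def2-SVP in the gas phase.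

What does the whole step release? The calculation gives a reaction energy of -26.1 kcal/mol in electronic energy between the minima at the two ends of the path at ωB97M-V/def2-TZVP//B3LYP-D3(BJ)/def2-SVP in the gas phase.

And the climb itself? On the geometries optimised at B3LYP-D3(BJ)/def2-SVP, the saddle point's and those of the minima on both sides, the barrier in electronic energy above the complex of the two partners in the gas phase comes to 18.1 kcal/mol at B3LYP-D3(BJ)/def2-SVP, 18.4 kcal/mol at B3LYP/6-31G(d), 21.0 kcal/mol at M06-2X/6-31G(d), 21.9 kcal/mol at PBE0-D3(BJ)/def2-TZVP and 27.2 kcal/mol at ωB97M-V/def2-TZVP. The blind forecast of 17.0 kcal/mol for the barrier in electronic energy above the complex of the two partners at ωB97M-V/def2-TZVP//B3LYP-D3(BJ)/def2-SVP in the gas phase came out 10.2 kcal/mol too low.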